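`[CH3:4][OH:1].COC(OC)[C:7](C1CC1)=[O:9]>>[CH2:4]=[O:1].COC(OC)[C@H:7](C1CC1)[OH:9]`

`[CH3:4][OH:1].Fc1ccc([C:7](C2CC2)=[O:9])cc1>>[CH2:4]=[O:1].Fc1ccc([C@H:7](C2CC2)[OH:9])cc1`

Read from left to right, both reactions drawn here are of one class: each is an uncatalysed transfer of two hydrogens from an alcohol to a carbonyl group.

Same in the dimethoxymethyl member and the 4-fluorophenyl member: methanol is the alcohol, with C4 as its carbon, O1 as its oxygen, H1 on O1 and H4 on C4. The partner is a ketone whose carbonyl carbon C7 is double-bonded to O9 and carries a cyclopropyl ring. Two bonds form, H4-C7 and H1-O9, and two break, H4-C4 and O1-H1. So H4 goes from carbon to carbon and H1 from oxygen to oxygen. C4-O1 rises to a double bond, and C7-O9 drops to a single bond. The cyclopropyl ring stays whole.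

The one group that changes is the other substituent on C7. In the dimethoxymethyl member it is a carbon bearing two methoxy groups and a hydrogen; in the 4-fluorophenyl member it is a benzene ring with fluorine para to the ring carbon bound to C7. Either way the group sits directly on C7, an atom that gains a bond. The methoxy oxygens and the fluorine lie further off. Products: formaldehyde in both, plus a secondary alcohol in which C7 bears the former H4, the hydroxyl group O9-H1, the cyclopropyl ring and the varied group.

The level B3LYP-D3(BJ)/def2-SVP and the gas phase apply to every barrier here; no lower barrier is named where the two lie within 1.0 kcal/mol; both members' barriers are counted from the separated molecules; no structure is optimised anew for the other kind of energy: geometries and harmonic frequencies are those of B3LYP-D3(BJ)/def2-SVP; zero-point-corrected means that the zero-point energy of the harmonic vibrations is added to the electronic energy. In electronic energy the barrier is 20.6 kcal/mol for the dimethoxymethyl member and 25.7 kcal/mol for the 4-fluorophenyl member; the gap is 5.1 kcal/mol, and the lower barrier is the dimethoxymethyl member's. In the zero-point-corrected energy one finds a barrier of 18.0 kcal/mol for the dimethoxymethyl member and of 23.0 kcal/mol for the 4-fluorophenyl member; between the two lies a gap of 5.0 kcal/mol, the dimethoxymethyl member being the lower. The change from electronic energy to the zero-point-corrected energy moves the dimethoxymethyl member's barrier by -2.6 kcal/mol and the 4-fluorophenyl member's by -2.7 kcal/mol; the gap between the two, counted as the 4-fluorophenyl member's barrier less the dimethoxymethyl member's, changes from +5.1 kcal/mol to +5.0 kcal/mol, by 0.1 kcal/mol. Across 250 counted pairs of 226 reactions in this class, the sizes of the moves have these medians: 2.5 kcal/mol for a barrier, 0.2 kcal/mol for a gap; for eight of ten gaps the move is 0.3 kcal/mol or less; of the 136 pairs whose gap is called in electronic energy, the order in the zero-point-corrected energy is the same in 118, the reverse in none and too close to call in 18; this pair is among those counted. With a further pair of the class in view, the gap in the zero-point-corrected energy is estimated as the gap in electronic energy, plus or minus 0.3 kcal/mol in eight cases of ten; against a gap's 0.2 kcal/mol, a barrier's own median move is 2.5 kcal/mol: twice as much or more; the 0.3 kcal/mol comes from the spread of the gaps' moves and says nothing of the error of the harmonic treatment. Here the gap moves by 0.1 kcal/mol, which is within the allowance of 0.3 kcal/mol; the pair's order holds: the dimethoxymethyl member has the lower barrier in electronic energy and in the zero-point-corrected energy.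

How often such an estimate holds was counted on some computed cases of the class; for further cases it may hold less often.

On the same geometries the more reliable ωB97M-V/def2-TZVP gives electronic barriers of 30.2 kcal/mol for the dimethoxymethyl member and 34.5 kcal/mol for the 4-fluorophenyl member.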